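`CN(C)C(=O)[CH:3]=[N+:8]=[N-:5].COC(=O)[C:4]#[C:6]C(F)(F)F`

The ring of atoms in which the bonds change holds five atoms at the saddle point, C3, N8, N5, C4 and C6, and the reaction that brings them into contact is `CN(C)C(=O)[CH:3]=[N+:8]=[N-:5].COC(=O)[C:4]#[C:6]C(F)(F)F>>COC(=O)[C:4]1=[C:6](C(F)(F)F)[C@H:3](C(=O)N(C)C)[N:8]=[N:5]1`.

The step drawn here, read from left to right, is a 1,3-dipolar cycloaddition of a diazo compound to an alkyne.

What does each molecule bring to those atoms? The molecule on the left brings three of them as a chain, C3, N8 and N5. C3 is a carbon with one hydrogen, N8 carries the formal plus charge and N5, at the end of the chain, carries the formal minus charge. The molecule on the right brings the other two, C4 and C6, joined by a triple bond.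

Which groups sit at the reacting atoms? C3 bears a dimethylamide group, attached through its carbonyl carbon. C4 bears a methyl ester group, also attached through its carbonyl carbon. C6 bears a trifluoromethyl group. N8 and N5 bear no substituent, and neither C4 nor C6 bears a hydrogen.

Which new bonds join the two molecules? Two bonds form. C3-C6 forms between the carbon of the chain and the alkyne carbon that bears the trifluoromethyl group. N5-C4 forms between the end nitrogen and the alkyne carbon that bears the ester group. No bond between the reacting atoms breaks as drawn.

What becomes of the bonds that are already there? C3-N8 is drawn double in the diazo compound and drops to a single bond. C6-C4 is drawn triple in the alkyne and drops to a double bond. N8-N5 is drawn double on both sides of the arrow.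

What stands at the end of the step? In the product the reacting atoms are linked in the order C3, N8, N5, C4, C6 and back to C3, and the formal charges are gone from the drawing. C3 now holds its hydrogen, the dimethylamide group, N8 and C6, and it is drawn with a defined configuration. The ester group stays on C4 and the trifluoromethyl group stays on C6, on either side of the double bond C6-C4.

A bond's progress is the share made of its change in Wiberg bond order from end to end of the path; the energies, electronic, in the gas phase, at B3LYP-D3(BJ)/def2-SVP, count from the complex of the two partners. 11.1 kcal/mol up to the saddle point, -45.5 kcal/mol from end to end of the path. The saddle point in numbers: C3-C6 2.13 Å (bond order 0.35) and N5-C4 2.48 Å (bond order 0.19). There the two forming bonds have come 26% of their way on the mean; in its class, 233 steps computed alike, the median is 27% and eight of ten lie between 23% and 30%: this step lies inside that span. Halved at the median of their reaction energies, -44.0 kcal/mol, these steps show a median of 25% at the saddle points of the more downhill half and of 28% in the other half: in this class the bonds have come less far at the saddle points of the more downhill steps; this step is of the more downhill half. Three classes computed alike, in the order of their median reaction energies, each with that median and with the median of how far the bonds have come at its saddle points: this step's own class, 233 steps: -44.0 kcal/mol, 27%; 90 steps of the kind a Wolff rearrangement: -23.2 kcal/mol, 40%; 42 steps of the kind a Chugaev elimination: +2.6 kcal/mol, 45%. Eight of ten or more of the steps of this step's class keep within 4 points of its median; allow for as much on a next step of the class; less far the more downhill that next step is. At the more reliable ωB97M-V/def2-TZVP the median reaction energy for the Wolff rearrangement would be about -33 kcal/mol in place of -23.2 kcal/mol.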